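`[H]/[N:5]=[CH:9]/[C:6]1(N)[CH2:2][C:1]1(C)O`

A: Start with what sits where. C1, C2 and C6 form a three-membered ring. C1 carries a methyl and a hydroxyl group, C6 carries an amino group and the imine carbon C9, and C2 holds H2.

B: And the step as drawn?

A: It is drawn as `[H]/[N:5]=[CH:9]/[C:6]1(N)[CH2:2][C:1]1(C)O>>C/[C:1](O)=[CH:2]\[C:6](N)=[CH:9]/[NH2:5]`.

B: Which bonds change?

A: N5-H2 forms, while C2-H2 and C1-C6 break. C1-C2 rises to a double bond, C6-C9 rises to a double bond, and N5-C9 drops to a single bond. At the transition state the reacting atoms make a ring of six atoms.

B: What would one expect from the structures alone?

A: The forecaster reasoned that the substituents on C1 and C6 should weaken C1-C6 considerably. It also expected that hydrogen transfer from a saturated carbon should still cost energy. The forecaster pictured one continuous transfer of H2 from C2 to N5, and it expected neither change to precede the other.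

B: And the place of the saddle, and the shape of the path?

A: The forecaster reasoned that a strongly exothermic step should pull the saddle toward the reactant side, and that a lagging hydrogen transfer should push it back to the middle. The forecaster argued that the donor groups would be too weak to make a discrete zwitterion, so the path should run in one stage.

B: On what footing do the numbers stand?

A: What follows is electronic energy at B3LYP-D3(BJ)/def2-SVP in the gas phase wherever nothing else is named, with each barrier counted from the minimum at the reactant end of the path. Here by bond order is meant the Wiberg bond order in the IAO basis.

B: Take N5-H2, C2-H2 and C1-C6. Where do they stand at the foot of the climb?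

A: At 3% of the stretch of the path in which the bonds change the electronic energy at B3LYP-D3(BJ)/def2-SVP in the gas phase is 8.0 kcal/mol above the minimum at the reactant end of the path, with N5-H2 at 1.96 Å (bond order 0.04), C2-H2 at 1.10 Å (0.89), C1-C6 at 1.61 Å (0.80).

B: How high is the top?

A: The climb comes out as a barrier of 44.8 kcal/mol in electronic energy above the minimum at the reactant end of the path at B3LYP-D3(BJ)/def2-SVP in the gas phase. Beside it stands a barrier of 48.3 kcal/mol in electronic energy above the minimum at the reactant end of the path at ωB97M-V/def2-TZVP//B3LYP-D3(BJ)/def2-SVP in the gas phase. On the height, the blind forecast of 30.0 kcal/mol for the barrier in electronic energy above the minimum at the reactant end of the path at B3LYP-D3(BJ)/def2-SVP in the gas phase lies 14.8 kcal/mol under the calculated value.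

B: Where does the transition state lie?

A: The transition state lies at 32% of the stretch of the path in which the bonds change. As for its place, the blind forecast that the transition state would be central holds: judged by how far the bond changes have come, the transition state is central.

B: Do the bonds change together or one after the other?

A: The forecast that the two bonds would change together along the path holds: along the path C2-H2 and N5-H2 change together. Along the path C2-H2 changes before C1-C6. C2-H2 is half changed at 25% of the stretch of the path in which the bonds change, and C1-C6 is half changed at 51% of that stretch. The forecast that the hydrogen transfer would lag does not hold: along the path it runs ahead of the ring opening.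

B: How many stages does the path have?

A: The blind forecast that the path would run in one stage holds: the path runs in one stage.

B: And N5-H2, C2-H2 and C1-C6 on the descent?

A: At 98% of the stretch of the path in which the bonds change the electronic energy at B3LYP-D3(BJ)/def2-SVP in the gas phase is 30.3 kcal/mol above the minimum at the reactant end of the path, with N5-H2 at 1.03 Å (bond order 0.88), C2-H2 at 2.42 Å (0.03), C1-C6 at 2.18 Å (0.10). The point at 98% of that stretch is not the path's end: its energy stands 41.3 kcal/mol above the minimum at the product end of the path. The calculation gives a reaction energy in electronic energy between the minima at the two ends of the path at B3LYP-D3(BJ)/def2-SVP in the gas phase that comes to -11.0 kcal/mol.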